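In `C[C@H:9]([CH:5]=[O:2])[CH2:3][OH:4]` the central carbon C9 bears three groups that matter here: a methyl group, the aldehyde group made of C5 and O2, and a hydroxymethyl group in which C3 carries O4 and O4 carries H4. The products are the enol `C/[CH:9]=[CH:5]/[OH:2]` and formaldehyde, `[O:4]=[CH2:3]`. Reading one set of structures against the other gives the bond changes. O2-H4 forms. O4-H4 breaks. C9-C3 breaks. C3-O4 rises to a double bond, C9-C5 rises to a double bond, and C5-O2 drops to a single bond. The atoms H4, O4, C3, C9, C5 and O2 make up a ring of six atoms at the transition state.

From the structures alone, a forecaster expected a single continuous event with no intermediate. The forecaster reasoned that a carbon-carbon single bond and the aldehyde pi bond are traded for two pi bonds in two separate molecules, so that the step should cost energy. It reasoned that such a step should have its transition state displaced toward the products. On the sequence, the forecaster held that the hydroxyl hydrogen would be the most mobile participant. It reasoned that partial transfer of this hydrogen would build alkoxide-like character on the hydroxyl oxygen, which should in turn weaken the carbon-carbon bond. The oxygen-hydrogen bond was therefore expected to stretch before the heavy-atom cleavage. The forecaster thought that the methyl group would help only slightly and that no ring is opened, so a demanding barrier was expected.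

Two conventions are needed for what comes next. Throughout, bond orders are Wiberg bond orders in the IAO basis and charges are IAO charges. In addition, energies are given in electronic energy at B3LYP-D3(BJ)/def2-SVP in the gas phase, unless something else is named, and a barrier is counted from the minimum at the reactant end of the path.

What does the six-membered array look like shortly below the top of the path, where H4 stands between its two oxygen atoms? In the calculation, 49% into the stretch of the path in which the bonds change, the electronic energy at B3LYP-D3(BJ)/def2-SVP in the gas phase stands at 30.6 kcal/mol above the minimum at the reactant end of the path; O2-H4 is 1.32 Å long (bond order 0.30), O4-H4 is 1.10 Å long (0.56), C9-C3 is 2.03 Å long (0.58). As for the saddle point itself, the transition state comes at 56% of the stretch of the path in which the bonds change. On its position: the blind forecast that the transition state would be late holds: judged by how far the bond changes have come, the transition state is late.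

How high is the climb? The calculation gives a barrier of 33.7 kcal/mol in electronic energy above the minimum at the reactant end of the path at B3LYP-D3(BJ)/def2-SVP in the gas phase. A single-point evaluation on the same geometries gives a barrier of 39.2 kcal/mol in electronic energy above the minimum at the reactant end of the path at ωB97M-V/def2-TZVP//B3LYP-D3(BJ)/def2-SVP in the gas phase. On the height, the blind forecast of 40.0 kcal/mol for the barrier in electronic energy above the minimum at the reactant end of the path at B3LYP-D3(BJ)/def2-SVP in the gas phase came out 6.3 kcal/mol too high.

The next matter is the sequence of the hydrogen transfer and the carbon-carbon cleavage. For the transfer, O4-H4 is half changed at 53% of the stretch of the path in which the bonds change, and C9-C3 is half changed at 53% of that stretch. On the sequence: the blind forecast that O4-H4 would change before C9-C3 along the path stays open: the calculation does not settle it. On the form of the path: the forecast that the path would run in one stage holds: along the path the bonds change in one stage.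

What remains to be looked at is the product end, where the former H4 sits on O2 and the formaldehyde fragment stands apart from C9. In the calculation, 99% into the stretch of the path in which the bonds change, the electronic energy at B3LYP-D3(BJ)/def2-SVP in the gas phase stands at 27.3 kcal/mol above the minimum at the reactant end of the path; O2-H4 is 0.99 Å long (bond order 0.77), O4-H4 is 1.76 Å long (0.09), C9-C3 is 2.51 Å long (0.11).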